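In `C1CC1[CH2:4]/[CH:9]=[CH:5]\[CH:1]=[CH2:8]>>C1CC1/[CH:4]=[CH:9]\[CH:5]=[CH:1]/[CH3:8]` the bond to be made is H4-C8 and the bond to be broken is H4-C4. The step drawn here, read from left to right, is a [1,5]-sigmatropic hydrogen shift. Reactant and product are neutral hydrocarbons and isomers of each other, built from carbon and hydrogen alone. The reactant is a cyclopropane carrying one open chain of five carbons, joined in the sequence C4, C9, C5, C1, C8. C4 is a methylene carbon: it bears H4, a second hydrogen, the three-membered ring and C9. The other four chain carbons make up a conjugated diene, with double bonds between C9 and C5 and between C1 and C8, and a single bond between C5 and C1. C9, C5 and C1 each carry one hydrogen, and C8 is a methylene end with two. Across the C9-C5 double bond, C4 and C1 are drawn cis. H4 thus passes from one end of the chain to the other, with three carbons lying between C4 and C8. In the same step, C4-C9 rises to a double bond and C5-C1 rises to a double bond, while C9-C5 drops to a single bond and C1-C8 drops to a single bond. No bond of the three-membered ring stands among those that change. New in the product are a methyl group at C8, which now bears the former H4 and two further hydrogens, and a conjugated diene with its double bonds at C4-C9 and C5-C1, both drawn cis; C4 now bears one hydrogen, the ring and C9. On geometries from B3LYP-D3(BJ)/def2-SVP throughout: electronic energies in the gas phase, with barriers from the reactant at its lowest located minimum. This step's barrier is 39.3 kcal/mol at M06-2X/def2-TZVP and 39.7 kcal/mol at ωB97M-V/def2-TZVP: it moves by +0.4 kcal/mol. Of its class 502 steps are computed alike: for them that move has a median of +0.2 kcal/mol, and eight of ten lie between -0.4 kcal/mol and +1.0 kcal/mol: this step lies inside that span. A small median move, +0.2 kcal/mol: on a next step of this class computed alike allow for 0.8 kcal/mol around the barrier at M06-2X/def2-TZVP with the median added: so near the sum came to the barrier at ωB97M-V/def2-TZVP in eight of ten or more of these steps. This step's own sum, 39.5 kcal/mol, misses its barrier at ωB97M-V/def2-TZVP by 0.2 kcal/mol: within the allowance.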